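In `C[C@@H]1[C@@H](Br)[C@H:4]2[CH:3]=[CH:8][C@@H:1]1[C:6](=O)[O:5]2>>O=[C:6]=[O:5].C[C@@H]1[C@@H](Br)[CH:4]=[CH:3][CH:8]=[CH:1]1`, a bromine atom sits on the ring carbon bonded to C4, and a methyl group sits on the ring carbon bonded to C1; these two substituted carbons are bonded to each other. Each of C1 and C4 carries one hydrogen. C1 also bears C6, the carbonyl carbon of an ester group, and C4 bears O5, the single-bonded oxygen of that group, and the ester group links C1 to C4. A second link between the same two atoms runs through C8 and C3, which share a double bond. The reactant is one neutral molecule, and it splits into two. The C1-C6 bond breaks and the C4-O5 bond breaks in the same step. O5-C6 rises to a double bond, which turns the ester unit into carbon dioxide. C8-C3 drops to a single bond, C1-C8 rises to a double bond and C3-C4 rises to a double bond. C1 and C4 are now alkene carbons, each bearing one hydrogen. The other product is a six-membered carbon ring with two double bonds. For this reaction's class there is a card (a summary in numbers, counted over reactions of one class), made from 42 reactions that we computed ourselves; as drawn, each is a retro-Diels-Alder loss of carbon dioxide from the bicyclic adduct of a 2-pyrone and an alkene; all of them start from the adduct of a 2-pyrone and an (E)-1,2-disubstituted alkene. Energies are electronic energies at ωB97M-V/def2-TZVP//B3LYP-D3(BJ)/def2-SVP in the gas phase; a barrier counts from the minimum at the reactant end of the path. On the card the middle eight tenths of the barriers run from 35.5 kcal/mol to 39.2 kcal/mol, around a median of 38.3 kcal/mol. For a member left out, the estimate by the others' median lies 1.2 kcal/mol from its calculated barrier on the mean; it comes within two kcal/mol for 76% of the members. This reaction's own estimate, made without it, is 38.3 kcal/mol. Computed, this reaction's barrier comes to 38.1 kcal/mol. This barrier lies inside the span in which eight of ten of the card's barriers lie. At 0.2 kcal/mol too high, the estimate's miss is smaller than the card's mean error of 1.2 kcal/mol. At the saddle point, for C1-C6 the card's middle eight tenths run from 1.77 Å to 1.89 Å, the card's estimate is 1.79 Å, the calculated length 1.75 Å; for C4-O5 the card's middle eight tenths run from 2.08 Å to 2.22 Å, the card's estimate is 2.18 Å, the calculated length 2.22 Å.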